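The step reads `[Pd+:4]<-1<-2(<-[P:1](C)(CCC[P:6]2(C)C)C)([c:2]2cc3[C@H](NC(OCC)=O)CC(C)(C)Oc3cc2)<-[CH2:3]=[CH2:5]1>>[Pd+:4]1<-2(<-[P:6](C)(C)CCC[P:1]2(C)C)<-[c:2]2(cc3[C@H](NC(=O)OCC)CC(C)(C)Oc3cc2)[CH2:5][CH2:3]1`. Take the ethyl carbamate at the far end: its nitrogen sits on the benzylic stereocentre of a chroman ring, the ring oxygen sits on a carbon bearing paired methyl groups, and the fused benzene ring runs on to C2, the aryl carbon bonded to Pd4. Pd4 also holds ethylene side-on through C3 and C5. OrbMol v2 (a neural network potential) provided the energies and geometries. In the starting complex Pd4 holds bis(dimethylphosphino)propane. As drawn, the step is an insertion of an alkene into a bond between cationic palladium and an aryl carbon. In the drawing C2-C5 forms while Pd4-C5 breaks and Pd4-C2 loosens; C3-C5 drops from a double to a single bond, and Pd4-C3 turns from a dative into a plain single bond.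

The drawing leaves several matters open. What lies opposite what on Pd4, where does the alkene lie, and does C2 keep a site on the metal after the step? On Pd4, C2 lies opposite P6 at the start and C3 opposite P1 at the end, and no rearranged form was examined. At the start the alkene already lies in the plane of the other ligands, and the cost of turning it from an upright form is not counted. At the end C2 still fills a site on Pd4, and the drawing gives this looser hold as an arrow.

How far apart do C2 and C5 stand before the step, and how much of that gap remains at the saddle point? Does Pd4 let go of C2 early, and when does its hold on C5 give way? C2-C5 is 2.65 Å before the step, 2.06 Å at the transition state and 1.53 Å after the step. Pd4-C2 runs from 2.07 Å before the step to 2.13 Å in the transition structure. Pd4-C5 is 2.36 Å before the step, 2.32 Å in the transition structure and 2.64 Å after the step.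

Does the ethylene unit stretch along C3-C5, and what happens at the phosphorus atoms? At the saddle point C3-C5 reads 1.42 Å; it is 1.35 Å before the step and 1.52 Å after the step. Pd4-P6 passes from 2.37 Å before the step to 2.30 Å at the transition state and to 2.23 Å after the step, and before the step Pd4-P1 is 2.27 Å, at the transition state 2.32 Å, after the step 2.37 Å.

What does the passage cost, and where does it end? OrbMol v2 aims to copy ωB97M-V/def2-TZVPD; a small network trained at this level on like steps corrected the electronic energies. The complex bears a single positive charge overall, and no counterion was included. The scale is gas-phase electronic energy, from the first minimum, save where noted. The path crosses a saddle point 7.4 kcal/mol above the start in electronic energy and carries a free energy barrier of 8.5 kcal/mol at 298 K and one atmosphere (low modes after Grimme). The barrier comes from a single initial conformer. The end lies 19.0 kcal/mol below the start in electronic energy, and in free energy at 298 K the end lies at -16.9 kcal/mol against the start. Thermal terms come from the uncorrected potential.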